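At the reactant end of the path stands `CC(=O)[C@H:5]([C:7](C)=[O:4])[SiH:6](C)C`. Its central carbon, C5, carries four substituents: a hydrogen, a dimethylsilyl group attached through Si6, and two acetyl groups. One of these acetyl groups holds the labelled atoms C7 and O4; the other carries no labels on its atoms, and its carbonyl group is drawn alike on both sides of the reaction. Si6 bears two methyl groups and a hydrogen, and its fourth bond goes to C5. O4 is bonded only to C7, by a double bond, and C7 is bonded to C5, so Si6 and O4 are linked through the chain of C5 and C7.

The reaction as drawn is `CC(=O)[C@H:5]([C:7](C)=[O:4])[SiH:6](C)C>>CC(=O)/[CH:5]=[C:7](/C)[O:4][SiH:6](C)C`. As drawn, from left to right, this step is a 1,3-shift of a silyl group from carbon to oxygen.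

In the drawing, Si6-O4 is a new bond and Si6-C5 is lost. C5-C7 rises to a double bond, and C7-O4 drops to a single bond. On the right-hand side, O4 stands between C7 and Si6, and C5 is a doubly bonded carbon that carries the remaining acetyl group and its hydrogen. What is open is how the energy and the two bonds at Si6 run along the path.

Barriers are counted from the minimum at the reactant end of the path; unless something else is named they are given in electronic energy, in the gas phase, at B3LYP-D3(BJ)/def2-SVP. By bond order is meant the Wiberg bond order in the IAO basis, by charge the IAO charge. The atom to look at is Si6, with its distances to O4 and C5. 25% into the stretch of the path in which the bonds change, the electronic energy at B3LYP-D3(BJ)/def2-SVP in the gas phase stands at 19.2 kcal/mol above the minimum at the reactant end of the path; Si6-O4 is 2.25 Å long (bond order 0.16), Si6-C5 is 2.06 Å long (0.65).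

Where does the transition state lie? The transition state comes at 55% of the stretch of the path in which the bonds change. It has the s-cis shape: the non-reacting carbonyl group on C5 has its oxygen on the same side of its bond to C5 as the forming double bond C5-C7.

How high does the path reach there? The climb comes out as a barrier of 27.6 kcal/mol in electronic energy above the minimum at the reactant end of the path at B3LYP-D3(BJ)/def2-SVP in the gas phase. Beside it stands a barrier of 24.7 kcal/mol in electronic energy above the minimum at the reactant end of the path at ωB97M-V/def2-TZVP//B3LYP-D3(BJ)/def2-SVP in the gas phase.

How far has the change in bond order come at the transition state? The two forming and breaking bonds have made 54% of their change in bond order at the transition state, on average: by that measure (under 40% early, over 60% late) it is central; where it lies on the way, in per cent of the stretch, is another measure. The path has a single stage.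

The next look goes to Si6-O4 and Si6-C5 once more, at the close of the stretch. 100% into the stretch of the path in which the bonds change, the electronic energy at B3LYP-D3(BJ)/def2-SVP in the gas phase stands at 10.3 kcal/mol above the minimum at the reactant end of the path; Si6-O4 is 1.77 Å long (bond order 0.65), Si6-C5 is 2.81 Å long (0.03). The point at 100% of that stretch is not the path's end: its energy stands 23.5 kcal/mol above the minimum at the product end of the path. The calculation puts the step at a reaction energy of -13.2 kcal/mol in electronic energy between the minima at the two ends of the path at B3LYP-D3(BJ)/def2-SVP in the gas phase.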